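`O=[CH:3][CH2:1][CH2:4]C1CC1`

The bonds to be made and broken, and the one that changes its order, are C3-H4, C4-H4, C3-C1 and C1-C4 in `O=[CH:3][CH2:1][CH2:4]C1CC1>>C1CC1[CH:4]=[CH2:1].O=[CH2:3]`. The bonds that change in this step: a carbon-hydrogen bond forms, a carbon-carbon bond breaks, a carbon-hydrogen bond breaks and a carbon-carbon single bond becomes a double bond; the members of its class, steps that start from one molecule, drawn from two public data sets and recomputed here, share this pattern. The sorting looks at the changing bonds and at which of them share an atom, at nothing beyond in the molecule; the members hold up to 10 non-hydrogen atoms. The reactant `O=[CH:3][CH2:1][CH2:4]C1CC1` is an aldehyde with a saturated chain: C3 is the carbonyl carbon, with its oxygen and one hydrogen, C1 is a methylene group between C3 and C4, and C4 is a second methylene group, bearing the cyclopropyl ring, another hydrogen and H4. H4 is the hydrogen that travels: C4-H4 breaks and C3-H4 forms, which carries H4 across the chain to the carbonyl carbon. C3-C1 breaks, which parts the carbonyl carbon from the chain. At the saddle point the reacting atoms C3, C1, C4 and H4 form a ring of four atoms. One molecule gives two. In `[CH2:1]=[CH:4]C1CC1` C1-C4 rises to a double bond, with C1 now a terminal methylene end and C4 a vinylic carbon bearing the cyclopropyl ring; `[CH2:3]=O` is formaldehyde, with C3 now bearing the former H4 beside its original hydrogen and the oxygen. Both barriers are electronic energies in the gas phase, counted from the minimum at the reactant end of the path, on geometries from B3LYP-D3(BJ)/def2-SVP. The barrier of this step: 73.4 kcal/mol at B3LYP/def2-SVP; 73.9 kcal/mol at B3LYP-D3(BJ)/def2-SVP; the move, +0.5 kcal/mol. Eight of ten of the 309 steps of its class computed alike show a move between -0.6 kcal/mol and +0.3 kcal/mol, with a median of -0.2 kcal/mol: this step lies over the upper end of that span. A small median move, -0.2 kcal/mol: the allowance is what to mind; for a next step of this class computed alike, add the class's median to its barrier at B3LYP/def2-SVP and allow 0.5 kcal/mol either way for the barrier at B3LYP-D3(BJ)/def2-SVP: the sum lay that near in eight of ten or more of the steps counted. If nothing is added, this step's barrier at B3LYP/def2-SVP is 0.5 kcal/mol off the one at B3LYP-D3(BJ)/def2-SVP; with the median added the sum reads 73.2 kcal/mol and misses by 0.7 kcal/mol: outside the allowance; for this one step adding the median widens the miss. This step is itself among the 309 steps counted.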